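`O=[C:5]=[C:4](F)F.CO[C:9]#[CH:1]>>CO[C:9]1=[CH:1][C:5](=O)[C:4]1(F)F`

`O=[C:5]=[C:4](F)F.C[Si](C)(C)[C:9]#[CH:1]>>C[Si](C)(C)[C:9]1=[CH:1][C:5](=O)[C:4]1(F)F`

The pair shown is made of two reactions of a single class: from left to right as drawn, a [2+2] cycloaddition of a ketene with an alkyne to a cyclobutenone each time.

Both reactions begin from the same ketene, in which C5 carries the oxygen and is doubly bonded to C4, and C4 carries two fluorines. The second molecule on the left-hand side is in each case a terminal alkyne: C1 is its end bearing hydrogen, and C9 is the alkyne carbon bearing the varied group. The right-hand side of each reaction is one molecule, a cyclobutenone with a four-membered carbon ring. Around that ring run C4, C5, C1 and C9. The right-hand side has two bonds that the left-hand side lacks: C4-C9 and C5-C1. C4-C5 drops to a single bond. C1-C9, drawn triple on the left-hand side, is drawn double on the right-hand side. The one group that is changed stands on C9: a methoxy group, attached through its oxygen, in the methoxy member, and a trimethylsilyl group, attached through its silicon, in the trimethylsilyl member. On both sides of each reaction that group sits directly on C9, an atom whose bonds change, and next to C1 and, on the right-hand side, next to C4 as well.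

The four numbers rest on the structures optimised at B3LYP-D3(BJ)/def2-SVP; a difference of 1.0 kcal/mol or less is too close to call; above that, the lower reaction energy is the more negative or less positive one; what is compared throughout is the electronic reaction energy in the gas phase; for both members the reaction energy is taken between the separate, relaxed molecules of the two sides, right-hand side less left-hand side.

At M06-2X/def2-TZVP, -82.3 kcal/mol is computed as the reaction energy of the methoxy member, -63.8 kcal/mol as that of the trimethylsilyl member; the difference comes to 18.5 kcal/mol, and the lower value belongs to the methoxy member.

The methoxy member's reaction energy at ωB97M-V/def2-TZVP amounts to -86.1 kcal/mol, the trimethylsilyl member's to -66.9 kcal/mol: the methoxy member is lower in reaction energy by 19.2 kcal/mol.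

On paper, the trimethylsilyl member's reaction forwards and the methoxy member's backwards add up to an exchange, whose energy is the trimethylsilyl member's reaction energy less the methoxy member's.

From M06-2X/def2-TZVP to ωB97M-V/def2-TZVP, -3.8 kcal/mol is the shift of the methoxy member's reaction energy and -3.1 kcal/mol that of the trimethylsilyl member's; with its sign, the difference is +18.5 kcal/mol before and +19.2 kcal/mol after the change, 0.7 kcal/mol apart.

Within the class (63 counted pairs from 55 reactions), signs aside, the median is 3.7 kcal/mol for a reaction energy's shift and 0.3 kcal/mol for a difference's change, and 0.6 kcal/mol bounds the change in eight pairs out of ten; 58 pairs can be ranked at M06-2X/def2-TZVP, and at ωB97M-V/def2-TZVP the ranking is unchanged in 55, reversed in none and lost, as too close, in 3; that count includes this pair.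

For a pair of the class that was not counted, carry the difference at M06-2X/def2-TZVP over unchanged; eight times out of ten the difference at ωB97M-V/def2-TZVP lies within 0.6 kcal/mol of that; of the 58 ranked pairs the ranking survives in 55; one reaction energy alone shifts by 3.7 kcal/mol in the median, at least double the 0.3 kcal/mol of a difference; agreement between the two settings is counted; the accuracy of either level is a separate matter.

This pair's own difference changes by 0.7 kcal/mol between the two settings, outside the rule's 0.6 kcal/mol; the ranking is the same both times: the methoxy member lies lower at M06-2X/def2-TZVP and at ωB97M-V/def2-TZVP.

How often such an estimate holds was counted on some computed cases of the class; for further cases it may hold less often.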